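Start with what the drawing shows. In `[H]/[N:7]=[N:1]/C[CH:9](C(C)C)[OH:6]` the carbon C9 carries four things: an isopropyl group, the hydrogen H9, the hydroxyl oxygen O6 with its hydrogen H6, and a methylene group. That methylene group leads on to N1, which is doubly bonded to N7, and N7 bears one hydrogen of its own. An alcohol carbon and a nitrogen-nitrogen double bond are thus held in one molecule, with one methylene group as the link.

What has to change to reach `CC(C)[C:9](C[NH:1][NH2:7])=[O:6]`? Two hydrogens leave one end of the molecule and arrive at the other. C9-H9 breaks and N1-H9 forms. O6-H6 breaks and N7-H6 forms. C9-O6 rises to a double bond, and N1-N7 drops to a single bond. The alcohol has become a ketone, and the nitrogen-nitrogen unit has taken up both hydrogens.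

How are these atoms arranged at the saddle point? There the reacting atoms form a ring of six atoms: C9, H9, N1, N7, H6 and O6. The saddle point and the minima on both sides of it were optimised at B3LYP-D3(BJ)/def2-SVP, and every other level named below is a single point on those geometries.

How high is the climb, and what does each level make of it? A convention comes before any energy: barriers are counted from the minimum at the reactant end of the path; unless something else is named they are given in electronic energy, in the gas phase, at B3LYP-D3(BJ)/def2-SVP. With that settled, the barrier in electronic energy above the minimum at the reactant end of the path in the gas phase, always with the saddle point and the minima on both sides as optimised at B3LYP-D3(BJ)/def2-SVP, comes to 48.6 kcal/mol at B3LYP-D3(BJ)/def2-SVP, 49.0 kcal/mol at B3LYP/def2-SVP, 57.0 kcal/mol at M06-2X/def2-TZVP and 55.6 kcal/mol at ωB97M-V/def2-TZVP.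

What does the dispersion term contribute at the geometry's own level? Here at B3LYP-D3(BJ)/def2-SVP, in electronic energy, the D3(BJ) dispersion term moves the barrier, counted from the minimum at the reactant end of the path, by 0.4 kcal/mol, which counts as about the same.

Where does the product end of the path lie? At the geometry's own level the calculation finds a reaction energy of -9.6 kcal/mol in electronic energy between the minima at the two ends of the path at B3LYP-D3(BJ)/def2-SVP in the gas phase. Leaving out the dispersion term gives a reaction energy of -10.1 kcal/mol in electronic energy between the minima at the two ends of the path at B3LYP/def2-SVP//B3LYP-D3(BJ)/def2-SVP in the gas phase. The next level yields a reaction energy of -9.3 kcal/mol in electronic energy between the minima at the two ends of the path at M06-2X/def2-TZVP//B3LYP-D3(BJ)/def2-SVP in the gas phase. The remaining one has a reaction energy of -9.7 kcal/mol in electronic energy between the minima at the two ends of the path at ωB97M-V/def2-TZVP//B3LYP-D3(BJ)/def2-SVP in the gas phase.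

How do the two levels with the triple-zeta basis set stand against the geometry's own level in the barrier? Taking them in the order of their names, in electronic energy in the gas phase, the change from B3LYP-D3(BJ)/def2-SVP to M06-2X/def2-TZVP//B3LYP-D3(BJ)/def2-SVP raises the barrier, counted from the minimum at the reactant end of the path, by 8.4 kcal/mol. For the other of the two, in electronic energy in the gas phase, the change from B3LYP-D3(BJ)/def2-SVP to ωB97M-V/def2-TZVP//B3LYP-D3(BJ)/def2-SVP raises the barrier, counted from the minimum at the reactant end of the path, by 7.0 kcal/mol.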